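I read the drawing first: `CC(=O)[C:11]1=[CH:2][C@H:1]2[C:6](=O)[O:5][C@@H:7]1[C:10](c1ccccc1)=[CH:9]2>>O=[C:6]=[O:5].CC(=O)[c:11]1[cH:7][c:10](-c2ccccc2)[cH:9][cH:1][cH:2]1`. C7 carries O5. Its ring neighbours are C11, which bears the acetyl group, and C10, which bears the phenyl group. C1 carries C6, the lactone carbonyl carbon. Its other neighbours are C2 and C9, each with one hydrogen. C6 and O5 form a two-atom lactone bridge from C1 to C7. Two bonds must break: C1-C6 and C7-O5. The bridge leaves as carbon dioxide. The six-membered carbon ring stays behind as a benzene ring with its acetyl and phenyl groups.

As drawn, from left to right, this step is a retro-Diels-Alder loss of carbon dioxide from the bicyclic adduct of a 2-pyrone and an alkyne.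

How high is the climb? The forecaster reasoned that lactones of this type should lose carbon dioxide on moderate heating. It thought that the acetyl group should lower the barrier slightly. How far down do the products lie? The forecaster judged that the new aromatic ring and the stable carbon dioxide should drive the step downhill. It also expected the acetyl and phenyl groups to add a little stabilization through conjugation with the ring.

Now I fix my terms. Energies are given in electronic energy at ωB97M-V/def2-TZVP//B3LYP-D3(BJ)/def2-SVP in the gas phase, unless something else is named, and a barrier is counted from the reactant at its lowest located minimum. The calculation gives a 21.3 kcal/mol barrier in electronic energy above the reactant at its lowest located minimum at ωB97M-V/def2-TZVP//B3LYP-D3(BJ)/def2-SVP in the gas phase. The blind forecast of 26.0 kcal/mol for the barrier in electronic energy above the reactant at its lowest located minimum at ωB97M-V/def2-TZVP//B3LYP-D3(BJ)/def2-SVP in the gas phase lies 4.7 kcal/mol over the calculated value.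

The zero-point term comes next, with a 19.4 kcal/mol barrier in electronic energy with zero-point energy above the reactant at its lowest located minimum at ωB97M-V/def2-TZVP//B3LYP-D3(BJ)/def2-SVP in the gas phase. The enthalpy of activation is the enthalpy of the saddle point minus that of the reactant, with zero-point and thermal vibrational energy included. For enthalpy I write down a 19.6 kcal/mol barrier in enthalpy above the reactant at its lowest located minimum at ωB97M-V/def2-TZVP//B3LYP-D3(BJ)/def2-SVP in the gas phase. Free energy is my next stop, and the harmonic treatment yields a 19.3 kcal/mol barrier in free energy (harmonic, 1 atm) above the reactant at its lowest located minimum at ωB97M-V/def2-TZVP//B3LYP-D3(BJ)/def2-SVP in the gas phase. With low modes after Grimme I get a 19.4 kcal/mol barrier in free energy (low modes after Grimme, 1 atm) above the reactant at its lowest located minimum at ωB97M-V/def2-TZVP//B3LYP-D3(BJ)/def2-SVP in the gas phase. The standard state is my last switch. The harmonic case gives a 19.3 kcal/mol barrier in free energy (harmonic, 1 M) above the reactant at its lowest located minimum at ωB97M-V/def2-TZVP//B3LYP-D3(BJ)/def2-SVP in the gas phase. The low-mode case gives a 19.4 kcal/mol barrier in free energy (low modes after Grimme, 1 M) above the reactant at its lowest located minimum at ωB97M-V/def2-TZVP//B3LYP-D3(BJ)/def2-SVP in the gas phase.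

I turn to where the step leads. The step shows a -53.4 kcal/mol reaction energy in electronic energy between the minima at the two ends of the path at B3LYP-D3(BJ)/def2-SVP in the gas phase. The path has a -48.5 kcal/mol reaction energy in electronic energy between the minima at the two ends of the path at ωB97M-V/def2-TZVP//B3LYP-D3(BJ)/def2-SVP in the gas phase. I also note a -41.8 kcal/mol reaction energy in electronic energy between the separate, relaxed molecules of the two sides at ωB97M-V/def2-TZVP//B3LYP-D3(BJ)/def2-SVP in the gas phase. On the products' side of the ledger, the blind forecast of -47.0 kcal/mol for the reaction energy in electronic energy between the separate, relaxed molecules of the two sides at ωB97M-V/def2-TZVP//B3LYP-D3(BJ)/def2-SVP in the gas phase lies 5.2 kcal/mol under the calculated value.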